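Look at what sits on the reacting atoms in `N/[C:3]([OH:8])=[C:6](\O)[CH2:5]N>>N[C:3](=[O:8])/[C:6](O)=[CH:5]\N.[H][H]`. C3 carries an amino group and the hydroxyl group O8-H8, and it is doubly bonded to C6. C6 carries a hydroxyl group of its own and is joined to C5. C5 is a saturated carbon with an amino group and H5 on it. As drawn, H8-H5 forms, C5-H5 breaks and O8-H8 breaks. C5-C6 rises to a double bond, C3-C6 drops to a single bond and C3-O8 rises to a double bond. The products are `N/[CH:5]=[C:6](/O)[C:3](N)=[O:8]` and `[H][H]`. The reacting atoms H8, O8, C3, C6, C5 and H5 make a ring of six atoms at the transition state.

From these structures alone the forecaster reasoned that pulling a carbon-hydrogen bond and an oxygen-hydrogen bond apart at once to make dihydrogen would be costly. It expected the groups on the chain to trim that cost only a little. The forecaster reasoned that C5-H5 would be the weaker bond and that the amino group on C5 would assist its cleavage. C5-H5 should then lengthen first, while the oxygen should still hold H8 fairly tightly. The forecaster assumed that the step would be somewhat uphill, and it concluded that the transition state should be late. The forecaster expected one continuous stage through a single saddle.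

Unless something else is named, an energy here is an electronic energy at B3LYP-D3(BJ)/def2-SVP in the gas phase, and a barrier is counted from the minimum at the reactant end of the path. The bond orders are of Wiberg's kind, in the IAO basis and the charges are IAO charges. The three bonds to watch are H8-H5, C5-H5 and O8-H8: at 23% of the stretch of the path in which the bonds change the electronic energy at B3LYP-D3(BJ)/def2-SVP in the gas phase is 34.3 kcal/mol above the minimum at the reactant end of the path, with H8-H5 at 1.26 Å (bond order 0.16), C5-H5 at 1.47 Å (0.64), O8-H8 at 1.06 Å (0.68).

Where does the transition state lie? The transition state comes at 39% of the stretch of the path in which the bonds change. As for where the saddle sits, the blind forecast that the transition state would be late does not hold: judged by how far the bond changes have come, the transition state is central. How high is that transition state? The calculation gives a barrier of 41.7 kcal/mol in electronic energy above the minimum at the reactant end of the path at B3LYP-D3(BJ)/def2-SVP in the gas phase. Right beside it stands a barrier of 49.0 kcal/mol in electronic energy above the minimum at the reactant end of the path at ωB97M-V/def2-TZVP//B3LYP-D3(BJ)/def2-SVP in the gas phase. The blind forecast of 40.0 kcal/mol for the barrier in electronic energy above the minimum at the reactant end of the path at B3LYP-D3(BJ)/def2-SVP in the gas phase lies 1.7 kcal/mol under the calculated value and counts as a hit. Over the whole path, the blind forecast that the path would run in one stage holds: the path has a single stage.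

Do the bonds change together or one after the other? C5-H5 reaches half of its change at 33% of the stretch of the path in which the bonds change, O8-H8 reaches half of its change at 39% of that stretch and H8-H5 reaches half of its change at 43% of that stretch. On the sequence, the blind forecast that C5-H5 would change before O8-H8 along the path has the numbers leaning its way: they put C5-H5 ahead, though not by enough on every measure for a firm call.

Back to H8-H5 and the two bonds that break: at 77% of the stretch of the path in which the bonds change the electronic energy at B3LYP-D3(BJ)/def2-SVP in the gas phase is 26.0 kcal/mol above the minimum at the reactant end of the path, with H8-H5 at 0.79 Å (bond order 0.85), C5-H5 at 2.03 Å (0.05), O8-H8 at 1.65 Å (0.11). At 77% of that stretch the path is not yet at its end: the energy there lies 32.1 kcal/mol above the minimum at the product end of the path. The step closes with a reaction energy in electronic energy between the minima at the two ends of the path at B3LYP-D3(BJ)/def2-SVP in the gas phase that comes to -6.1 kcal/mol.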